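`[CH:6]#[N+:4][CH2-:1].COC[CH:5]=[CH2:7]>>COC[C@@H:5]1[CH2:1][N:4]=[CH:6][CH2:7]1`

`CC[C:6]#[N+:4][CH2-:1].COC[CH:5]=[CH2:7]>>CC[C:6]1=[N:4][CH2:1][C@@H:5](COC)[CH2:7]1`

The pair shown is made of two reactions of a single class: each time, from left to right as drawn, a 1,3-dipolar cycloaddition of a nitrile ylide to an alkene.

The hydrogen member and the ethyl member have the same alkene on the left-hand side, with a methoxymethyl group on C5 and a bare methylene carbon, C7, at the other end of the double bond. The partner of that alkene is a nitrile ylide in both: a chain of three atoms, C6, N4 and C1, with a carbon-nitrogen triple bond from C6 to N4, a positive charge on N4 and a negative charge on the methylene carbon C1. The right-hand side of each member is one molecule, a five-membered ring of C1, N4, C6, C7 and C5, with no formal charges. Its two new bonds are C6-C7 and C1-C5. C7-C5 drops to a single bond, and the triple bond from C6 to N4 is a double bond in the ring. The drawing shows no bond that breaks. The one group that is changed stands on C6: a hydrogen atom in the hydrogen member, an ethyl group in the ethyl member. On both sides it sits directly on C6, an atom whose bonds change: at the end of the triple bond on the left, on the ring carbon between N4 and C7 on the right.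

The structures of reactants and products were optimised once, at B3LYP-D3(BJ)/def2-SVP, and their harmonic frequencies come from that level too; the level B3LYP-D3(BJ)/def2-SVP and the gas phase are common to the four reaction energies; one definition serves both members: right-hand side less left-hand side, taken between the separate, relaxed molecules of the two sides; a difference of 1.0 kcal/mol or less is too close to call; above that, the lower reaction energy is the more negative or less positive one; free energy is meant at 298.15 K, with each molecule as an ideal gas at 1 atm; both reactions join two molecules into one; the entropy lost with the free motion of two molecules enters only the free energy, with a plus sign.

In electronic energy the hydrogen member shows a reaction energy of -72.3 kcal/mol, the ethyl member one of -73.4 kcal/mol, so that the ethyl member lies 1.1 kcal/mol lower.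

In free energy, -53.0 kcal/mol is computed as the reaction energy of the hydrogen member, -53.6 kcal/mol as that of the ethyl member: a difference of 0.6 kcal/mol, too close to call.

Run the ethyl member's reaction forwards and the hydrogen member's backwards, on paper: the energy of that exchange is the ethyl member's reaction energy less the hydrogen member's.

The step from electronic energy to free energy changes the reaction energy of the hydrogen member by +19.3 kcal/mol and that of the ethyl member by +19.8 kcal/mol: the difference goes from -1.1 kcal/mol to -0.6 kcal/mol, a change of 0.5 kcal/mol.

In this class, where 328 pairs of 315 reactions are counted, a reaction energy shifts by 19.5 kcal/mol in the median, a difference by 0.5 kcal/mol (sizes only); eight in ten differences change by 0.9 kcal/mol at most; ranking is possible in electronic energy for 225 pairs: in free energy the ranking comes out the same in 198, opposite in none, too close to call in 27; the pairs counted for the class include this pair.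

For a pair of the class that was not counted, carry the difference in electronic energy over unchanged; eight times out of ten the difference in free energy lies within 0.9 kcal/mol of that; of the 225 ranked pairs the ranking survives in 198; a difference changes by 0.5 kcal/mol in the median, a reaction energy on its own shifts by 19.5 kcal/mol: at least twice as much; the accuracy of the harmonic treatment is not what these counts test.

Held against that rule, this pair's difference changes by 0.5 kcal/mol, within the rule's 0.9 kcal/mol; and a ranking is possible in electronic energy (the ethyl member lower) but not in free energy.

How often such an estimate holds was counted on some computed cases of the class; for further cases it may hold less often.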